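What barrier does this step have in two kinds of calculation, where does it stand in its class, and what is to be allowed for on a next step? The groups on and next to the reacting atoms can be read off the reaction as drawn: `[H]/N=[CH:8]\[C:5]#C.C[C:3](N)=[O:2]>>[H]/N=[CH:8]\[O:2][C@:3](C)(N)[C:5]#C`. The steps of one class all share one pattern of changing bonds between the same elements; in this step a carbon-carbon bond forms, a carbon-oxygen bond forms, a carbon-carbon bond breaks and a carbon-oxygen double bond becomes a single bond; the members are steps that start from two molecules, taken from a public data set and computed anew. The class takes in which changing bonds share an atom and leaves out all else in a structure; in size the members go up to 10 non-hydrogen atoms. In the imine `[H]/N=[CH:8]\[C:5]#C`, C8 carries one hydrogen and a double bond to a nitrogen that bears a hydrogen of its own, and its single bond runs to C5, an alkyne carbon whose triple bond leads to a terminal carbon. In acetamide, `C[C:3](N)=[O:2]`, C3 carries a methyl group, an amino group and a double bond to O2. The ethynyl group leaves C8 for C3: C8-C5 breaks and C3-C5 forms. O2-C8 forms, and C3-O2 drops to a single bond. At the saddle point, C3, C5, C8 and O2 make up a ring of four atoms. In the product `[H]/N=[CH:8]\[O:2][C@:3](C)(N)[C:5]#C`, O2 bridges C3 and C8. C8 now bears O2 in place of the ethynyl group, and C3, with the ethynyl group, O2, the methyl group and the amino group around it, is a stereocentre as drawn. Both barriers are electronic energies in the gas phase, counted from the separated molecules, on geometries from B3LYP-D3(BJ)/def2-SVP. The barrier of this step: 76.5 kcal/mol at B3LYP/def2-SVP; 71.3 kcal/mol at B3LYP-D3(BJ)/def2-SVP; the move, -5.2 kcal/mol. Its class, 73 steps computed alike, has a median of -5.4 kcal/mol for that change, with eight of ten from -7.3 kcal/mol to -4.3 kcal/mol: this step lies inside that span. Take the barrier at B3LYP/def2-SVP of a next step computed alike and add the median of its class; the barrier at B3LYP-D3(BJ)/def2-SVP should lie within 1.9 kcal/mol of that: of the steps counted, eight of ten or more bear that out. Taken as it is, this step's barrier at B3LYP/def2-SVP misses the one at B3LYP-D3(BJ)/def2-SVP by 5.2 kcal/mol; the class's median added gives a sum of 71.1 kcal/mol, 0.2 kcal/mol away: within the allowance. This step is one of the 73 steps counted.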